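`CC(=O)[CH:3]=[N+:5]=[N-:7].N#C[C:9]#[C:4]C#N`

The ring to keep in view has five atoms: C3, N5 and N7 from the diazo ketone `CC(=O)[CH:3]=[N+:5]=[N-:7]`, and C9 and C4 from the alkyne `N#C[C:9]#[C:4]C#N`. C3 is the carbon that carries one hydrogen and the acetyl group. N5 is the middle nitrogen, drawn with a positive charge, and N7 is the end nitrogen, drawn with a negative charge. C9 and C4 are the two carbons of the triple bond, and each holds a cyano group.

The product is `CC(=O)[C@H:3]1[N:5]=[N:7][C:4](C#N)=[C:9]1C#N`, a five-membered ring as drawn. To get there, two bonds form. C3-C9 forms between the acetyl-bearing carbon and one alkyne carbon. N7-C4 forms between the end nitrogen and the other alkyne carbon. Inside the old skeletons, C3-N5 drops to a single bond, and the triple bond of the alkyne is drawn as a double bond in the product. The formal charges on the two nitrogens are gone in the product, and C3 ends up with four single bonds.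

That leaves several things open for someone who wants to run this reaction in the head. How high is the climb? Where on the way does the top lie? How do the two new bonds stand at the beginning of the change, and how do they stand once the top has been passed?

Two conventions come ahead of any number. For the energies, what follows is electronic energy at B3LYP-D3(BJ)/def2-SVP in the gas phase wherever nothing else is named, with each barrier counted from the complex of the two partners. For the bonds, bond orders are Wiberg bond orders in the IAO basis.

Start at the reactant end and look at the two gaps that have to close, from C3 to C9 and from N7 to C4. In the calculation, 3% into the stretch of the path in which the bonds change, the electronic energy at B3LYP-D3(BJ)/def2-SVP in the gas phase stands at 9.6 kcal/mol above the complex of the two partners; C3-C9 is 2.64 Å long (bond order 0.07), N7-C4 is 2.66 Å long (0.05).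

The next thing to ask is where the top of the hill sits. On that, the transition state lies at 39% of the stretch of the path in which the bonds change. By the same measure, judged by how far the bond changes have come, the transition state is early.

What does the top cost? The path's own level gives a barrier in electronic energy above the complex of the two partners at B3LYP-D3(BJ)/def2-SVP in the gas phase that comes to 18.4 kcal/mol. A second energy on the same geometry yields a barrier in electronic energy above the complex of the two partners at ωB97M-V/def2-TZVP//B3LYP-D3(BJ)/def2-SVP in the gas phase that comes to 18.8 kcal/mol.

Do the bond changes come in one go, or is there a pause on the way? According to the computed path, along the path the bonds change in one stage.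

Each new bond also has its own midpoint, which can be placed on the same scale. For the carbon-carbon bond, C3-C9 is half changed at 48% of the stretch of the path in which the bonds change. For the nitrogen-carbon bond, N7-C4 is half changed at 62% of that stretch.

Now go past the top, toward the product, and look again at the same two distances and at the energy. There, 74% into the stretch of the path in which the bonds change, the electronic energy at B3LYP-D3(BJ)/def2-SVP in the gas phase stands at 4.1 kcal/mol below the complex of the two partners; C3-C9 is 1.64 Å long (bond order 0.88), N7-C4 is 1.91 Å long (0.69).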